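Bonds to make and break in `C[N:6]1C(=O)C=[C:7](O)[CH2:3]1>>[H]/[C-:3]=[N+:6](\C)C(=O)/C=[CH:7]/O`: C7-H3 has to form, while C3-H3 and C3-C7 have to break. In this step, as in every member of its class, a carbon-hydrogen bond forms, a carbon-carbon bond breaks, a carbon-hydrogen bond breaks and a carbon-nitrogen single bond becomes a double bond; the members are steps that start from one molecule, all from two public data sets and recomputed here. Of a structure only the changing bonds, and which of them have an atom in common, decide on membership; 10 non-hydrogen atoms is the largest member's size. Now the drawing itself. The reactant is a single five-membered ring with an amide inside it. Going round from N6: the carbonyl carbon, an unlabelled ring carbon with one hydrogen, C7, then C3, which is bonded back to N6. N6 also carries a methyl group outside the ring. C7 carries a hydroxyl group and is double-bonded to its unlabelled neighbour. C3 is a methylene carbon bearing H3 and a second hydrogen. Worth noting for later: the break at C3-C7 is what opens the ring, and H3 is the atom that changes partners. C3-N6 rises to a double bond. At the saddle point three of the four named atoms form a ring, and the fourth lies outside it. The product has no ring: it is an open chain with C3 at one end. C3 now bears one hydrogen and a formal negative charge, N6 has a formal positive charge, and C7 bears the former H3 beside its hydroxyl group. Barriers from the minimum at the reactant end of the path, in electronic energy, in the gas phase, on geometries optimised at B3LYP-D3(BJ)/def2-SVP. -0.2 kcal/mol: by so much this step's barrier moves from M06-2X/def2-TZVP, 90.6 kcal/mol, to ωB97M-V/def2-TZVP, 90.4 kcal/mol. In its class, 94 steps computed alike, the same change comes to -0.3 kcal/mol in the median and to between -1.1 kcal/mol and +1.1 kcal/mol in eight of ten: this step lies inside that span. The class's median move is small, -0.3 kcal/mol, so it is the allowance that counts; for a next step of this class computed alike, add the class's median to its barrier at M06-2X/def2-TZVP and allow 1.4 kcal/mol either way for the barrier at ωB97M-V/def2-TZVP: the sum lay that near in eight of ten or more of the steps counted. If nothing is added, this step's barrier at M06-2X/def2-TZVP is 0.2 kcal/mol off the one at ωB97M-V/def2-TZVP; the class's median added gives a sum of 90.3 kcal/mol, 0.1 kcal/mol away: within the allowance. This step is itself among the 94 steps counted.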